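`Br[C:1]#[N+:5][O-:3].c1coc([C:2]2=[CH:9]CCCC2)n1`

The ring of reacting atoms at the saddle point has five members, C1, N5, O3, C2 and C9, and it belongs to this step: `Br[C:1]#[N+:5][O-:3].c1coc([C:2]2=[CH:9]CCCC2)n1>>Br[C:1]1=[N:5][O:3][C@:2]2(c3ncco3)CCCC[C@H:9]12`.

As drawn, from left to right, this step is a 1,3-dipolar cycloaddition of a nitrile oxide to an alkene.

What changes in the drawing? On the left, C1 carries the bromine and a triple bond to N5, and N5 carries O3, with a positive charge on N5 and a negative one on O3. The other molecule is a six-membered carbon ring whose double bond joins C2, which bears the oxazole ring, to C9, which bears one hydrogen. On the right, C1-C9 forms and O3-C2 forms. C9-C2 drops to a single bond, and C1-N5 is drawn double there. The bromine stays on C1 and the oxazole ring stays on C2.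

Where do the structures of this step come from? The saddle point and the minima on both sides were optimised at B3LYP-D3(BJ)/def2-SVP. The levels B3LYP-D3(BJ)/6-31G(d) and ωB97X-D/def2-SVP are single points on those geometries. What does each of these two levels do to the barrier, and how high is the barrier at each?

Unless something else is named, barriers are counted from the separated molecules and given in electronic energy, in the gas phase, at B3LYP-D3(BJ)/def2-SVP. What does exchanging the basis set alone do to the barrier? Going from B3LYP-D3(BJ)/def2-SVP to B3LYP-D3(BJ)/6-31G(d)//B3LYP-D3(BJ)/def2-SVP, in electronic energy in the gas phase, lowers the barrier, counted from the separated molecules, by 2.2 kcal/mol.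

And exchanging the functional while the basis set stays? Going from B3LYP-D3(BJ)/def2-SVP to ωB97X-D/def2-SVP//B3LYP-D3(BJ)/def2-SVP, in electronic energy in the gas phase, raises the barrier, counted from the separated molecules, by 5.1 kcal/mol.

With both shifts told, how high is the barrier itself at each level? With the saddle point and the minima on both sides kept as optimised at B3LYP-D3(BJ)/def2-SVP, the barrier in electronic energy above the separated molecules in the gas phase comes to 5.2 kcal/mol at B3LYP-D3(BJ)/def2-SVP, 3.0 kcal/mol at B3LYP-D3(BJ)/6-31G(d) and 10.3 kcal/mol at ωB97X-D/def2-SVP.

What of the whole step, from the two reactants to the product, at the same levels in the same order? The calculation gives a reaction energy that comes to -46.4 kcal/mol in electronic energy between the separate, relaxed molecules of the two sides at B3LYP-D3(BJ)/def2-SVP in the gas phase. Next comes a reaction energy that comes to -51.4 kcal/mol in electronic energy between the separate, relaxed molecules of the two sides at B3LYP-D3(BJ)/6-31G(d)//B3LYP-D3(BJ)/def2-SVP in the gas phase. The third entry is a reaction energy that comes to -52.8 kcal/mol in electronic energy between the separate, relaxed molecules of the two sides at ωB97X-D/def2-SVP//B3LYP-D3(BJ)/def2-SVP in the gas phase.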